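The ring of atoms in which the bonds change has five members at the saddle point of this reaction: `[N-:9]=[N+:7]=[O:2].CC(=O)OC[C:3]1=[CH:1]CCCC1>>CC(=O)OC[C@:3]12CCCC[C@H:1]1[O:2][N:7]=[N:9]2`. As drawn, from left to right, this step is a 1,3-dipolar cycloaddition of nitrous oxide to an alkene.

Nitrous oxide, `[N-:9]=[N+:7]=[O:2]`, is a chain of three atoms: N9 at one end with a formal negative charge, N7 in the middle with a formal positive charge, and O2 at the other end, drawn double-bonded to N7. The alkene, `CC(=O)OC[C:3]1=[CH:1]CCCC1`, is a six-membered carbon ring with its one double bond between C1 and C3. C1 bears one hydrogen. C3 bears no hydrogen; its substituent is a methylene carrying an acetate ester through oxygen.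

The two ends of the chain add across the double bond. The new bond O2-C1 forms at the carbon with the hydrogen, and the new bond N9-C3 forms at the carbon with the side chain. In the same step, C1-C3 drops to a single bond, and O2-N7 drops to a single bond. The product carries a new ring fused to the carbon ring along C1-C3, with N7 and N9 drawn double-bonded and free of formal charge. C1 now bears its hydrogen and O2, while C3 bears the side chain and N9, and both are drawn as stereocentres.

In this class two molecules meet at the saddle point; level, geometries and harmonic frequencies: B3LYP-D3(BJ)/def2-SVP, gas phase; both barriers count from the separated molecules. To the electronic barrier is added the change in zero-point energy, the energy that a molecule's vibrations keep even at absolute zero. This step's correction, +1.0 kcal/mol, is the barrier with zero-point energy, 24.2 kcal/mol, less the electronic barrier, 23.2 kcal/mol. The class is counted over 284 steps: their median correction is +1.0 kcal/mol, and four in five of them fall between +0.7 kcal/mol and +1.2 kcal/mol; the step told here lies inside that range. The rule to carry over: electronic barrier plus 1.0 kcal/mol gives the barrier with zero-point energy, within 0.3 kcal/mol for at least four in five counted steps. 23.2 kcal/mol plus 1.0 kcal/mol makes 24.2 kcal/mol; computed: 24.2 kcal/mol; the gap, 0.0 kcal/mol, lies inside the margin.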